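`Fc1c(F)c(F)c([C:10]([CH:1]=[C:3]=[O:7])=[O:9])c(F)c1F.CO[C:6]#[CH:5]>>CO[c:6]1[o:9][c:10](-c2c(F)c(F)c(F)c(F)c2F)[cH:1][c:3](=[O:7])[cH:5]1`

`C1CC([C:10]([CH:1]=[C:3]=[O:7])=[O:9])C1.CO[C:6]#[CH:5]>>CO[c:6]1[o:9][c:10](C2CCC2)[cH:1][c:3](=[O:7])[cH:5]1`

Taken from left to right as drawn, the one reaction is a [4+2] cycloaddition of an alpha-oxoketene with an alkyne to a 4H-pyran-4-one and so is the other.

The two reactions differ at one place: the group on C10 is a pentafluorophenyl ring in the pentafluorophenyl member and a cyclobutyl ring in the cyclobutyl member. The left-hand side of each member has two molecules. One is the alpha-oxoketene: C10 carries the group, has a double bond to O9 and a single bond to C1, and C1 has a double bond to C3, which has a double bond to O7. The other is the alkyne, with a triple bond between C5 and C6, a hydrogen on C5 and a methoxy group on C6.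

The right-hand side of each member has one molecule. It contains a six-membered ring with one oxygen atom in it. That ring runs O9, C10, C1, C3, C5, C6 and back to O9, with O7 as the ketone oxygen on C3.

The bond changes are the same in both members. Two new bonds form, O9-C6 and C3-C5, and these close the ring. O9-C10 and C1-C3 each drop to a single bond, C6-C5 drops to a double bond, and C10-C1 rises to a double bond. No pair of atoms bonded on the left is parted on the right.

The changed group stands on C10 on both sides, and C10 is itself an atom whose bonds change, in O9-C10 and C10-C1. O9, next to C10, carries one new bond. The other new bond starts at C3, two bonds away from C10.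

Both reaction energies are defined alike: the difference between the separate, relaxed molecules of the two sides, with the left-hand side subtracted; lower means further towards the negative; at 1.0 kcal/mol or less apart, two reaction energies are too close to call; the reaction energies compared are electronic ones, for the gas phase; reactants and products keep the structures optimised at B3LYP-D3(BJ)/def2-SVP, at whichever level their energy is computed.

At B3LYP/def2-SVP the reaction energy of the pentafluorophenyl member is -69.9 kcal/mol and that of the cyclobutyl member -71.0 kcal/mol, so that the cyclobutyl member lies 1.1 kcal/mol lower.

The pentafluorophenyl member has a reaction energy of -75.9 kcal/mol at B3LYP-D3(BJ)/def2-SVP, the cyclobutyl member one of -76.2 kcal/mol, 0.3 kcal/mol from each other: no lower member is named.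

Subtracting the pentafluorophenyl member's reaction energy from the cyclobutyl member's gives the energy of a formal exchange: the cyclobutyl member's reaction forwards, the pentafluorophenyl member's backwards.

The shifts from B3LYP/def2-SVP to B3LYP-D3(BJ)/def2-SVP are -6.0 kcal/mol (the pentafluorophenyl member) and -5.2 kcal/mol (the cyclobutyl member); with its sign, the difference is -1.1 kcal/mol before and -0.3 kcal/mol after the change, 0.8 kcal/mol apart.

For 333 pairs from 229 reactions of the class, signs aside, the median is 6.0 kcal/mol for a reaction energy's shift and 0.3 kcal/mol for a difference's change, and 0.9 kcal/mol bounds the change in eight pairs out of ten; 228 pairs can be ranked at B3LYP/def2-SVP, and at B3LYP-D3(BJ)/def2-SVP the ranking is unchanged in 212, reversed in none and lost, as too close, in 16; this pair is part of that count.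

If a further pair from the class is to be judged, the difference at B3LYP/def2-SVP is kept as the estimate at B3LYP-D3(BJ)/def2-SVP, with 0.9 kcal/mol either way covering eight cases out of ten; of the 228 ranked pairs the ranking survives in 212; single reaction energies are shifted at least twice as much, 6.0 kcal/mol against 0.3 kcal/mol in the median; whether either level is right in itself, these counts do not say.

This pair: a change of 0.8 kcal/mol in the difference, within the 0.9 kcal/mol that covers eight pairs in ten; the cyclobutyl member lies lower at B3LYP/def2-SVP, while at B3LYP-D3(BJ)/def2-SVP no lower member can be named.

How often such an estimate holds was counted on some computed cases of the class; for further cases it may hold less often.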